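`CO[C:7]1=[C:2]([Si](C)(C)C)[CH2:9][S:5](=O)(=O)[CH2:3]1>>CO[C:7]([C:2]([Si](C)(C)C)=[CH2:9])=[CH2:3].O=[S:5]=O`

`CO[C:7]1=[C:2](F)[CH2:9][S:5](=O)(=O)[CH2:3]1>>CO[C:7]([C:2](F)=[CH2:9])=[CH2:3].O=[S:5]=O`

As drawn, from left to right, either reaction is a cheletropic loss of sulfur dioxide from a 3-sulfolene to a diene.

The single change between the two structures is the group on C2: the trimethylsilyl member carries a trimethylsilyl group there, the fluoro member a fluorine atom. Everything else in the drawing is common to both. Each reactant is a five-membered ring of four carbons and one sulfur, the sulfur bearing two doubly bonded oxygens. Going round the ring, C7 holds a methoxy group and is doubly bonded to C2; C2 is joined to the methylene carbon C9, C9 to S5, S5 to the methylene carbon C3, and C3 back to C7. In the reaction, C9-S5 and C3-S5 break, S5 leaves with its two oxygens, and no new bond forms between atoms that were apart. Within the remaining four-carbon chain, C9-C2 rises to a double bond, C7-C3 rises to a double bond, and C2-C7 drops to a single bond. The changed group stands on an atom that keeps its three neighbours, directly next to C9, which loses its bond to S5, and two bonds from S5 itself. The products are sulfur dioxide and a diene with the methylene ends C9 and C3; the group stays on C2 and the methoxy group on C7.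

The barriers are told in electronic energy, all of them at B3LYP-D3(BJ)/def2-SVP; which barrier is the lower is said only for gaps over 1.0 kcal/mol; the two barriers have one kind of zero: the reactant at its lowest located minimum; the geometries come from the gas phase for both media. The trimethylsilyl member's barrier stands at 16.4 kcal/mol and the fluoro member's at 19.5 kcal/mol in the gas phase; between the two lies a gap of 3.1 kcal/mol, the trimethylsilyl member being the lower. In a conductor-like polarizable continuum model of toluene one finds a barrier of 16.9 kcal/mol for the trimethylsilyl member and of 18.9 kcal/mol for the fluoro member: the trimethylsilyl member has the lower one, by 2.0 kcal/mol. From the gas phase to the conductor-like model of toluene the trimethylsilyl member's barrier moves by +0.5 kcal/mol and the fluoro member's by -0.6 kcal/mol: the gap (the fluoro member's barrier less the trimethylsilyl member's) goes from +3.1 kcal/mol to +2.0 kcal/mol and so moves by 1.1 kcal/mol. Over 397 counted pairs, made of 293 reactions of this class, a gap moves by 0.4 kcal/mol in the median where a barrier moves by 0.6 kcal/mol (sizes alone), and by 0.8 kcal/mol or less in eight pairs of ten; counted over the 225 pairs whose gap is called in the gas phase: the same order in the conductor-like model of toluene in 197, the other order in none, too close to call in 28; the count holds this pair too. Should a further pair of this class come up, the gap in the conductor-like model of toluene is estimated as the gap in the gas phase, plus or minus 0.8 kcal/mol in eight cases of ten; the barriers themselves move somewhat further: 0.6 kcal/mol in the median against 0.4 kcal/mol, less than twice as far; these numbers are on the change of medium alone, not on how true the continuum model is. The gap of this pair moves by 1.1 kcal/mol, which lies beyond the 0.8 kcal/mol of eight in ten; the trimethylsilyl member has the lower barrier in the gas phase and in the conductor-like model of toluene alike: the order holds.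

How often such an estimate holds was counted on some computed cases of the class; for further cases it may hold less often.

On the same geometries the more reliable ωB97M-V/def2-TZVP gives gas-phase barriers of 30.6 kcal/mol for the trimethylsilyl member and 32.4 kcal/mol for the fluoro member. In toluene, by the same solvent shifts as above, they become 31.1 kcal/mol for the trimethylsilyl member and 31.8 kcal/mol for the fluoro member, so there the two barriers are too close to rank.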